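`CO[Si](OC)(OC)/[CH:8]=[CH:5]/[CH2:4][O:7][CH:2]=[CH2:3]`

The trimethoxysilyl group sits on C8, one end of the carbon-carbon double bond C8-C5. Next to that double bond comes the methylene carbon C4, which carries the ether oxygen O7. On the far side of O7 stands a vinyl group, with C2 attached to the oxygen and C3 as its methylene end. So the silicon-bearing carbon and the vinyl end are the two carbons to watch, joined at the start only through a chain of four atoms.

The step as drawn is `CO[Si](OC)(OC)/[CH:8]=[CH:5]/[CH2:4][O:7][CH:2]=[CH2:3]>>CO[Si](OC)(OC)[C@@H:8]([CH2:3][CH:2]=[O:7])[CH:5]=[CH2:4]`

As drawn, from left to right, this step is a Claisen-type [3,3]-sigmatropic rearrangement of an allyl vinyl or allyl aryl ether, sulfide or amine.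

Reading the two sides against each other, C3-C8 forms and O7-C4 breaks. C2-O7 rises to a double bond and C4-C5 rises to a double bond. C3-C2 drops to a single bond and C5-C8 drops to a single bond. The product is an aldehyde, and C8 now carries the silyl group, a vinyl group and the two-carbon chain ending in the carbonyl.

The saddle point and the minima on both sides were optimised at B3LYP-D3(BJ)/def2-SVP, in the gas phase. At the saddle point, the reacting atoms form a ring of six atoms, in a boat shape.

Two questions are open. How high is the barrier to this step, and what number does each further level give for it? For the energies, unless something else is named, barriers are counted from the reactant at its lowest located minimum and given in electronic energy, in the gas phase, at B3LYP-D3(BJ)/def2-SVP.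

Reaching the saddle point from the silyl ether takes a barrier of 31.5 kcal/mol at B3LYP-D3(BJ)/def2-SVP in the gas phase, in electronic energy, above the reactant at its lowest located minimum. A single-point calculation at a second level gives a barrier of 37.0 kcal/mol at B3LYP/def2-SVP//B3LYP-D3(BJ)/def2-SVP in the gas phase, in electronic energy, above the reactant at its lowest located minimum. A third level, again as a single point, gives a barrier of 29.8 kcal/mol at B3LYP-D3(BJ)/6-31G(d)//B3LYP-D3(BJ)/def2-SVP in the gas phase, in electronic energy, above the reactant at its lowest located minimum.

Now the whole change from ether to aldehyde. Here the calculation has a -17.7 kcal/mol reaction energy at B3LYP-D3(BJ)/def2-SVP in the gas phase, in electronic energy, between the reactant and the product, each at its lowest located minimum. The second level comes out with a -13.8 kcal/mol reaction energy at B3LYP/def2-SVP//B3LYP-D3(BJ)/def2-SVP in the gas phase, in electronic energy, between the reactant and the product, each at its lowest located minimum. The third level comes out with a -17.8 kcal/mol reaction energy at B3LYP-D3(BJ)/6-31G(d)//B3LYP-D3(BJ)/def2-SVP in the gas phase, in electronic energy, between the reactant and the product, each at its lowest located minimum.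

How far apart do the barriers stand, level by level? With B3LYP-D3(BJ)/def2-SVP as the reference, B3LYP/def2-SVP//B3LYP-D3(BJ)/def2-SVP gives a barrier, counted from the reactant at its lowest located minimum, that is 5.5 kcal/mol higher, in electronic energy in the gas phase. As for the third level, with B3LYP-D3(BJ)/def2-SVP as the reference, B3LYP-D3(BJ)/6-31G(d)//B3LYP-D3(BJ)/def2-SVP gives a barrier, counted from the reactant at its lowest located minimum, that is 1.7 kcal/mol lower, in electronic energy in the gas phase.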